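Student: For the step `CC[C:4](=O)[C@:6]1(C)[CH:9]=[CH:2][CH:3]=[CH:1]1>>CC[C:4](=O)[C@H:9]1[C:6](C)=[CH:1][CH:3]=[CH:2]1`, how high is the barrier, and what does the transition state look like?

Tutor: On seeing the structures, the forecaster thought of the acyl group as a much better migrating group than a plain alkyl group. It reasoned that the carbonyl pi system could accept electron density from the ring at the transition state. It expected a barrier far below what a methyl or ethyl migration would need.

The step drawn here, read from left to right, is a [1,5]-sigmatropic shift of an acyl group around a cyclopentadiene ring.

Let us look patiently at the drawing itself. The ring has five carbons: C6, C9, C2, C3 and C1. In the reactant C6 carries the methyl group and the acyl group, whose carbonyl carbon is C4, and C9-C2 and C3-C1 are drawn double. In the product C9 carries the acyl group and a hydrogen, and C6 keeps the methyl group. So C4-C6 breaks and C4-C9 forms in the same step. C6-C1 rises to a double bond, and so does C2-C3, while C9-C2 drops to a single bond and C3-C1 drops to a single bond.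

The forecaster reasoned that the methyl-bearing alkene carbon of the product would give a more substituted and more stable diene. It expected the step to be clearly exothermic as a result. The forecaster concluded that the transition state would be early and would lie on the reactant side. It expected both partial bonds to be long, with C4-C6 somewhat shorter than C4-C9.

Now we can go through the calculation one item at a time, beginning with the energies. Unless something else is named, an energy here is an electronic energy at ωB97M-V/def2-TZVP on geometries from B3LYP-D3(BJ)/def2-SVP in the gas phase, and a barrier is counted from the reactant at its lowest located minimum. For the two ends of the step, the calculation gives a -2.4 kcal/mol reaction energy in electronic energy between the separate, relaxed molecules of the two sides at ωB97M-V/def2-TZVP//B3LYP-D3(BJ)/def2-SVP in the gas phase. Next comes the climb itself, level by level. The barrier in electronic energy above the reactant at its lowest located minimum in the gas phase, always with the saddle point and the minima on both sides as optimised at B3LYP-D3(BJ)/def2-SVP, comes to 26.5 kcal/mol at B3LYP-D3(BJ)/def2-SVP, 28.0 kcal/mol at M06-2X/6-31G(d), 25.8 kcal/mol at PBE0-D3(BJ)/def2-SVP, 28.7 kcal/mol at ωB97X-D/def2-TZVP and 29.4 kcal/mol at ωB97M-V/def2-TZVP. The blind forecast of 23.0 kcal/mol for the barrier in electronic energy above the reactant at its lowest located minimum at ωB97M-V/def2-TZVP//B3LYP-D3(BJ)/def2-SVP in the gas phase lies 6.4 kcal/mol under the calculated value.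

Does a continuum medium move this barrier? Take acetonitrile to begin with: going from the gas phase to the SMD (solvation model based on density) continuum model of acetonitrile at B3LYP-D3(BJ)/def2-SVP, in electronic energy, lowers the barrier, counted from the reactant at its lowest located minimum, by 1.7 kcal/mol. Turning to toluene, going from the gas phase to the SMD (solvation model based on density) continuum model of toluene at B3LYP-D3(BJ)/def2-SVP, in electronic energy, moves the barrier, counted from the reactant at its lowest located minimum, by 0.7 kcal/mol, which counts as about the same.

Next, the geometry of the saddle point, one partial bond at a time. For the forming bond, the path finishes with a C4-C9 distance of 1.54 Å at the product end of the path, and the optimised structure carries a C4-C9 distance of 1.96 Å at the transition state. The forecast of 2.28 Å for C4-C9 is 0.32 Å longer than the calculated value. For the breaking bond, the path opens with a C4-C6 distance of 1.55 Å at the reactant end of the path, and the optimised structure carries a C4-C6 distance of 1.98 Å at the transition state. The forecast of 2.12 Å for C4-C6 is 0.14 Å longer than the calculated value and counts as a hit. Set side by side, C4-C9 at the transition state, 1.96 Å, and C4-C6, 1.98 Å, are about the same.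

Lengths are one measure, and bond orders are another. The bond orders are of Wiberg's kind, in the IAO basis and the charges are IAO charges, at B3LYP-D3(BJ)/def2-SVP. The two partial bonds show a C4-C9 bond order of 0.39 at the transition state and a C4-C6 bond order of 0.39. Around the ring, the same structure shows a C6-C1 bond order of 1.33 and a C2-C3 bond order of 1.42. Beside them stand a C9-C2 bond order of 1.37 and a C3-C1 bond order of 1.45. Along the whole path, along the path the bonds change in one stage.

How far have the two partial bonds come at the saddle point? C4-C9 stands at 41% of its change in bond order at the transition state, and C4-C6 stands at 59% of its change in bond order. At the transition state, C4-C9 is less advanced than C4-C6. As a single figure, the two forming and breaking bonds have made 50% of their change in bond order on average at the transition state. The blind forecast that the transition state would be early does not hold: this is a central transition state.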